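Exam question: for the step `COC(=O)[CH:2]=[N+:7]=[N-:9].Clc1ccccc1C[C:6]#[CH:3]>>COC(=O)[C@@H:2]1[N:7]=[N:9][C:6](Cc2ccccc2Cl)=[CH:3]1`, where on the path does the transition state lie, how high is the barrier, and what is the reaction energy?

Two bonds have to be made, C2-C3 and N9-C6, and as drawn none is broken: C2-N7 drops to a single bond and C3-C6 drops to a double bond, while N7-N9 is drawn double on both sides. As drawn, from left to right, this step is a 1,3-dipolar cycloaddition of a diazo compound to an alkyne.

In the diazo reactant, C2 carries the ester group and a hydrogen and is double-bonded to N7, which is double-bonded in turn to the terminal N9. N7 bears the formal positive charge and N9 the formal negative charge. In the alkyne, C3 is the terminal carbon with its hydrogen, and C6 is the inner carbon, which bears the methylene group leading to the chlorinated benzene ring. C2 is joined to C3 and N9 to C6, so a ring of five atoms closes, made up of C2, N7, N9, C6 and C3. In the product the ester group still stands on C2, and the methylene group with its chlorinated ring still stands on C6. The formal charges on N7 and N9 are gone. Left open by the drawing are the place of the transition state and the height of the barrier.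

For the path, unless the sentence names something else, read every energy as electronic energy at B3LYP-D3(BJ)/def2-SVP in the gas phase and every barrier as measured from the complex of the two partners. In addition, bond orders are Wiberg bond orders in the IAO basis. Along the path the bonds change in one stage.

Look at C2-C3 and N9-C6 on the climb: the point at 26% of the stretch of the path in which the bonds change has an electronic energy at B3LYP-D3(BJ)/def2-SVP in the gas phase of 22.2 kcal/mol above the complex of the two partners, with 2.28 Å for C2-C3 (bond order 0.24), 2.32 Å for N9-C6 (0.21).

Where does the transition state lie? The transition state comes at 33% of the stretch of the path in which the bonds change.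

How far have the two forming bonds come there? At the transition state the two forming bonds stand, on average, at 29% of their change in bond order; under 40% counts as early and over 60% as late, so it is early; the per cent of the stretch measures something else, the place on the way.

How high is the barrier? The calculation gives a barrier that comes to 22.9 kcal/mol above the complex of the two partners, in electronic energy at B3LYP-D3(BJ)/def2-SVP in the gas phase, and beside it stands a barrier that comes to 25.5 kcal/mol above the complex of the two partners, in electronic energy at ωB97M-V/def2-TZVP//B3LYP-D3(BJ)/def2-SVP in the gas phase.

Turn back to C2-C3 and N9-C6 on the far side of the saddle point: the point at 98% of the stretch of the path in which the bonds change has an electronic energy at B3LYP-D3(BJ)/def2-SVP in the gas phase of 31.7 kcal/mol below the complex of the two partners, with 1.54 Å for C2-C3 (bond order 0.98), 1.55 Å for N9-C6 (0.98).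

The path goes on beyond the point at 98% of that stretch: the energy there is still 7.2 kcal/mol above the minimum at the product end of the path. The calculation finds a reaction energy of -38.9 kcal/mol between the minima at the two ends of the path, in electronic energy at B3LYP-D3(BJ)/def2-SVP in the gas phase.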